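`CC(C)/[CH:8]=[S+:5]/[O-:7].c1coc([CH:1]=[CH2:4])n1`

An isopropyl group sits on C8 and an oxazole ring sits on C1 in `CC(C)/[CH:8]=[S+:5]/[O-:7].c1coc([CH:1]=[CH2:4])n1>>CC(C)[C@H:8]1[S:5][O:7][CH2:4][C@H:1]1c1ncco1`. On the left, C8 also bears one hydrogen and is doubly bonded to S5, which carries a formal positive charge. S5 in turn holds O7, which carries a formal negative charge. In the second molecule, the oxazole ring is joined to C1 through the ring carbon that stands between the ring oxygen and the ring nitrogen, and C4 is the methylene end of the double bond. As drawn, from left to right, this step is a 1,3-dipolar cycloaddition of a sulfine (a thiocarbonyl oxide) to an alkene. Two bonds form, C8-C1 and O7-C4, and the ring drawn in the product holds five atoms: C8, S5, O7, C4 and C1. C8-S5 drops to a single bond, and C1-C4 drops to a single bond. The isopropyl group and the oxazole ring end up on neighbouring atoms of that ring.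

The saddle point and the minima on both sides were optimised at B3LYP-D3(BJ)/def2-SVP. At the saddle point, the reacting atoms form a ring of five atoms, and the arrangement is endo. The levels M06-2X/def2-TZVP and PBE0-D3(BJ)/def2-TZVP are single points on those geometries. How high is the barrier at each of the three levels? What reaction energy does each level assign to the step? And by how much does each single-point barrier differ from the barrier at the level of those geometries?

What follows is electronic energy at B3LYP-D3(BJ)/def2-SVP in the gas phase wherever nothing else is named, with each barrier counted from the separated molecules. The optimised geometries carry a barrier of 5.2 kcal/mol in electronic energy above the separated molecules at B3LYP-D3(BJ)/def2-SVP in the gas phase. What does M06-2X/def2-TZVP assign on those geometries? The single points on the same geometries yield a barrier of 16.7 kcal/mol in electronic energy above the separated molecules at M06-2X/def2-TZVP//B3LYP-D3(BJ)/def2-SVP in the gas phase. And what does PBE0-D3(BJ)/def2-TZVP assign on them? These single points on the same geometries yield a barrier of 13.9 kcal/mol in electronic energy above the separated molecules at PBE0-D3(BJ)/def2-TZVP//B3LYP-D3(BJ)/def2-SVP in the gas phase.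

Now the two sides of the step. The optimised geometries carry a reaction energy of -40.5 kcal/mol in electronic energy between the separate, relaxed molecules of the two sides at B3LYP-D3(BJ)/def2-SVP in the gas phase. The first set of single points on those geometries yields a reaction energy of -32.7 kcal/mol in electronic energy between the separate, relaxed molecules of the two sides at M06-2X/def2-TZVP//B3LYP-D3(BJ)/def2-SVP in the gas phase. The second set of single points on those geometries yields a reaction energy of -30.6 kcal/mol in electronic energy between the separate, relaxed molecules of the two sides at PBE0-D3(BJ)/def2-TZVP//B3LYP-D3(BJ)/def2-SVP in the gas phase.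

Each single-point barrier can now be set against the barrier at the level of those geometries, in the same order as before. Going from B3LYP-D3(BJ)/def2-SVP to M06-2X/def2-TZVP//B3LYP-D3(BJ)/def2-SVP, in electronic energy in the gas phase, raises the barrier, counted from the separated molecules, by 11.5 kcal/mol. For the second set of single points, going from B3LYP-D3(BJ)/def2-SVP to PBE0-D3(BJ)/def2-TZVP//B3LYP-D3(BJ)/def2-SVP, in electronic energy in the gas phase, raises the barrier, counted from the separated molecules, by 8.7 kcal/mol.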